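Two new bonds have to be made in `C[C:7]#[N+:6][S-:1].CC[C:3]#[C:9]C(=O)OC>>CC[c:3]1[c:7](C)[n:6][s:1][c:9]1C(=O)OC`: C7-C3 and S1-C9. No bond has to be broken outright. Two other bonds change: C7-N6 and C3-C9 are drawn triple on the left and stand in a ring on the right.

On one side stands `C[C:7]#[N+:6][S-:1]`, with the methyl group on C7, a formal plus on N6 and a formal minus on the terminal S1. On the other side stands `CC[C:3]#[C:9]C(=O)OC`, with the ethyl group on C3 and the ester group on C9. Which atom meets which? The labels settle that: C7 and S1 are the two ends of the unit C7, N6, S1, and C7 is to bond to C3 while S1 is to bond to C9.

The molecule on the right holds a five-membered ring. Around that ring run C3, C7, N6, S1 and C9, and the methyl, ethyl and ester groups stay on the carbons that bore them on the left. On the right, neither N6 nor S1 carries a formal charge.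

The step drawn here, read from left to right, is a 1,3-dipolar cycloaddition of a nitrile sulfide to an alkyne.

Each new bond can be followed by its length and its bond order. For those orders, the bond orders are of Wiberg's kind, in the IAO basis. For the energies, unless something else is named, an energy here is an electronic energy at B3LYP-D3(BJ)/def2-SVP in the gas phase, and a barrier is counted from the complex of the two partners. The atoms to look at are C7, C3, S1 and C9. In the calculation, 2% into the stretch of the path in which the bonds change, the electronic energy at B3LYP-D3(BJ)/def2-SVP in the gas phase stands at 12.1 kcal/mol above the complex of the two partners; C7-C3 is 2.65 Å long (bond order 0.06), S1-C9 is 2.94 Å long (0.07).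

The summit of the path is the next thing to place. Where does the transition state lie? The transition state comes at 22% of the stretch of the path in which the bonds change. Judged by how far the bond changes have come, the transition state is early.

How high is that summit? The step has a barrier in electronic energy above the complex of the two partners at B3LYP-D3(BJ)/def2-SVP in the gas phase that comes to 15.1 kcal/mol. Beside it stands a barrier in electronic energy above the complex of the two partners at ωB97M-V/def2-TZVP//B3LYP-D3(BJ)/def2-SVP in the gas phase that comes to 17.6 kcal/mol.

Two new bonds are on the way in this step, and the drawing alone leaves their timing open. Do C7-C3 and S1-C9 change together, or one after the other? C7-C3 and S1-C9 are about equally far along at the transition state. Along the path the bonds change in one stage. Over the whole stretch, C7-C3 is half changed at 43% of the stretch of the path in which the bonds change, and S1-C9 is half changed at 52% of that stretch.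

The same four atoms, C7, C3, S1 and C9, come up again at a second point of the path. On the computed path, 98% into the stretch of the path in which the bonds change, the electronic energy at B3LYP-D3(BJ)/def2-SVP in the gas phase stands at 51.3 kcal/mol below the complex of the two partners; C7-C3 is 1.48 Å long (bond order 1.16), S1-C9 is 1.86 Å long (1.07).

At 98% of that stretch the path is not yet at its end: the energy there lies 24.2 kcal/mol above the minimum at the product end of the path. The whole step comes with a -75.5 kcal/mol reaction energy in electronic energy between the minima at the two ends of the path at B3LYP-D3(BJ)/def2-SVP in the gas phase.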